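The bonds to be made in `O=[C:2]=[CH:4]F.FC(F)(F)[CH:9]=[O:1]>>O=[C:2]1[C@@H:4](F)[C@H:9](C(F)(F)F)[O:1]1` are C4-C9 and C2-O1. None has to be broken outright. C4-C2 drops to a single bond, and C9-O1 drops to a single bond. On the left of the arrow, the ketene has C2 in the middle of a cumulated chain, with a double bond to its unlabelled oxygen on one side and a double bond to C4 on the other. C4 carries a fluorine and a hydrogen. The aldehyde has C9 double-bonded to O1, and C9 also carries a hydrogen and the trifluoromethyl group. Each partner brings two adjacent atoms to the step: C2 and C4 from the ketene, C9 and O1 from the aldehyde. The drawn connectivity pairs them crosswise, C4 with C9 and C2 with O1, carbon to carbon at one end and carbon to oxygen at the other. The product therefore contains a ring of four atoms, running O1, C2, C4, C9 and back to O1. In this ring C2 keeps its double bond to the unlabelled oxygen, which now stands outside the ring, and has single bonds to C4 and O1, so the product is a four-membered cyclic ester. C4 has as neighbours C2, C9, a fluorine and a hydrogen. C9 has O1, C4, a hydrogen and the trifluoromethyl group. Each of these two carbons carries four different substituents, so the product has two stereocentres, and neither reactant has any. All four bond changes belong to this one step, and no intermediate is drawn between the reactants and the product. How high is the barrier of this step?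

Energies are electronic, at B3LYP-D3(BJ)/def2-SVP; the barrier is counted from the complex of the two partners; each number in a solvent rests on single points at the gas-phase geometries and is set against the gas phase; 0.5 kcal/mol or less counts as about the same. The calculation finds a barrier of 12.5 kcal/mol in the gas phase for this step. In acetonitrile the conductor-like model raises the barrier by 0.9 kcal/mol and SMD raises it by 0.1 kcal/mol: the second counts as about the same as in the gas phase. In toluene the conductor-like model raises the barrier by 0.5 kcal/mol and SMD lowers it by 0.2 kcal/mol: both count as about the same as in the gas phase. Acetonitrile and toluene leave the barrier about where the other does, 0.4 kcal/mol apart, both in the conductor-like model. By charge is meant the IAO charge. The labelled atoms are C2 and C4 of the ketene and C9 and O1 of the aldehyde, and the bonds that change at them are C4-C9 and C2-O1, which form, and C4-C2 and C9-O1, each of which drops to a single bond. The labelled atoms bear about as much charge, whatever its sign, at the transition state as at the reactant end of the path. In every 100 steps computed alike whose labelled atoms bear about as much charge, signs aside, at the transition state, acetonitrile in the conductor-like model lowers the barrier in 51, raises it in 16 and leaves it about the same in 33: this step belongs to the 16 with the higher barrier; in SMD acetonitrile leaves this step's barrier about the same.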